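How high is the barrier to turning the chlorinated ring of this benzimidazole about the bond that carries it? The structure is `c1cc2[n:5]([c:1]([n:4]c2cc1C)-[c:6]1[c:7](ccc[cH:2]1)[Cl:3])[CH2:8]c1cc(OC)c(c(c1)OC)OC`. A five-membered ring holding N4 and N5 is fused to a six-membered ring with a methyl group, and C1 stands between N4 and N5. N5 carries a methylene that leads to a trimethoxyphenyl ring, far from the axis. C6 belongs to the chlorinated ring, and the moving part is that ring turning on C1-C6. The motion is a turn about the bond linking two aromatic rings, by way of the flat form. Of the four atoms beside the axis, C7 bears a chlorine, C2 bears a hydrogen, N5 bears a methylene carbon and N4 is bare. Going through the plane brings N5 past C2 and N4 past C7. This passage is the one examined here. The energies and geometries come from OrbMol v2 (a neural network potential).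

Working from the drawing alone, the forecaster set the trimethoxy ring aside as distant, allowing only that it might fold over and add weak dispersion contact at the start. The chlorinated ring was expected to begin strongly twisted, as the methylene on N5 already forced a large twist in the parent without chlorine, the chlorine pushed further, and surviving conjugation held the ring short of a right angle. In the flat form, the forecaster saw H2 pointing at the methylene on N5, a crowded contact between hydrogens, partly repaid by regained conjugation. The approach of the chlorine to N4 was judged fairly open, given the wide exterior angles of the five-membered ring, yet it was charged for electrostatic repulsion between lone pairs and for unfavourable alignment of dipoles. The forecaster reasoned that the ring could splay and tilt and that the methylene could turn its hydrogens away, which kept the barrier moderate. This passage was thought the easier of the two, as the alternative would have set the chlorine against the methylene. On those grounds the forecaster committed to a single moderate figure.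

The calculation then supplied the numbers. The potential approximates ωB97M-V in def2-TZVPD. Geometry comes first. The twist about C1-C6 is about 65° in the first minimum, 0° at the saddle and about 65° in the second minimum. For the twist at the start the guess, 65°, equals what was computed. At the saddle point the dihedral angle N5-C1-C6-C7 comes to -179°. At the transition state, where N5 meets C2, H8···H2 is down to 1.88 Å, and at the transition state, where N4 meets C7, N4···Cl3 is down to 2.85 Å. The angle N5-C1-C6 reads 126° in the transition state, against 122° in the first minimum and 120° in the second minimum, and C1-C6 keeps the value 1.48 Å from start to end. Energy comes next. The zero is the starting form, with gas-phase electronic energy. The turn requires a climb of 11.9 kcal/mol to the saddle point. A single initial conformer underlies the barrier. The guess for the barrier, 9.0 kcal/mol, ended up 2.9 kcal/mol too low. The second minimum sits 1.4 kcal/mol above the first, which leaves a barrier of 10.5 kcal/mol for the way back. A second flat form, N5 beside C7, was left out.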